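`C[N:8]1[C:2](=[O:7])[C:1](=O)[C:9](Cl)=[C:6]1c1c(F)c(F)c(F)c(F)c1F>>C/[N:8]=[C:6](\c1c(F)c(F)c(F)c(F)c1F)[C:9](Cl)=[C:1]=O.[C-:2]#[O+:7]`

`COc1ccc([C:6]2=[C:9](Cl)[C:1](=O)[C:2](=[O:7])[N:8]2C)cc1>>COc1ccc(/[C:6]([C:9](Cl)=[C:1]=O)=[N:8]\C)cc1.[C-:2]#[O+:7]`

One class holds both reactions shown: taken from left to right as drawn, either one is a loss of carbon monoxide from a pyrrole-2,3-dione to an imidoylketene.

One group on C6 separates the two reactions: it is a pentafluorophenyl group in the pentafluorophenyl member and a 4-methoxyphenyl group in the 4-methoxyphenyl member. The left-hand side of each reaction is a single molecule built on a five-membered ring. The ring runs through N8, C2, C1, C9 and C6. N8 carries a methyl group, C9 carries a chlorine atom, C2 carries O7 as a carbonyl oxygen, and C1 carries a second carbonyl oxygen. The right-hand side holds two molecules: carbon monoxide, made up of C2 and O7, and an open-chain imidoylketene with the atom sequence N8, C6, C9, C1. In both members, N8-C2 and C2-C1 break, which opens the ring and frees C2 from the rest of the molecule. N8-C6 rises to a double bond, and C1-C9 rises to a double bond. C2-O7, a double bond on the left-hand side, is a triple bond on the right-hand side. C9-C6 drops to a single bond. The changed group is bonded to C6 on each side, an atom whose bonds to N8 and C9 both change. The breaking bonds at C2 lie further off, with N8 standing between C6 and C2 on the left-hand side.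

Both reaction energies are defined alike: the difference between the separate, relaxed molecules of the two sides, with the left-hand side subtracted; only the level changes; the reaction energies stay electronic and in the gas phase; a difference of 1.0 kcal/mol or less is too close to call; above that, the lower reaction energy is the more negative or less positive one; the four numbers rest on the structures optimised at B3LYP-D3(BJ)/def2-SVP.

At B3LYP/def2-SVP, 39.9 kcal/mol is computed as the reaction energy of the pentafluorophenyl member, 43.8 kcal/mol as that of the 4-methoxyphenyl member; the difference comes to 3.9 kcal/mol, and the lower value belongs to the pentafluorophenyl member.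

Taken at B3LYP-D3(BJ)/def2-SVP, the reaction energy is 43.8 kcal/mol in the pentafluorophenyl member's case and 47.9 kcal/mol in the 4-methoxyphenyl member's: a difference of 4.1 kcal/mol, and the pentafluorophenyl member lies lower.

Run the 4-methoxyphenyl member's reaction forwards and the pentafluorophenyl member's backwards, on paper: the energy of that exchange is the 4-methoxyphenyl member's reaction energy less the pentafluorophenyl member's.

Putting B3LYP-D3(BJ)/def2-SVP in place of B3LYP/def2-SVP shifts the pentafluorophenyl member's reaction energy by +3.9 kcal/mol and the 4-methoxyphenyl member's by +4.1 kcal/mol; the difference between the two changes by 0.2 kcal/mol, from +3.9 kcal/mol to +4.1 kcal/mol.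

For this class the count runs over 202 pairs, which draw on 139 reactions: by size, reaction energies shift by 3.9 kcal/mol in the median and differences change by 0.1 kcal/mol; eight in ten differences change by no more than 0.3 kcal/mol; of 155 pairs with a lower member at B3LYP/def2-SVP, that member is still the lower at B3LYP-D3(BJ)/def2-SVP in 148, the other one in none, and the call is too close in 7; that count includes this pair.

In the case of one more pair from this class, the difference at B3LYP/def2-SVP is kept as the estimate at B3LYP-D3(BJ)/def2-SVP, with 0.3 kcal/mol either way covering eight cases out of ten; in 148 of the 155 ranked pairs the lower member stays the same; the 0.1 kcal/mol of a difference compares with 3.9 kcal/mol for a reaction energy on its own: at least double; what is measured is the change of level, not the error of either level.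

In this pair the difference changes by 0.2 kcal/mol, within the rule's 0.3 kcal/mol; the pentafluorophenyl member stays the lower member, at B3LYP/def2-SVP and at B3LYP-D3(BJ)/def2-SVP.

How often such an estimate holds was counted on some computed cases of the class; for further cases it may hold less often.

On the same geometries the more reliable ωB97M-V/def2-TZVP gives reaction energies of +33.5 kcal/mol for the pentafluorophenyl member and +37.2 kcal/mol for the 4-methoxyphenyl member.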